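Here is the step for today: `COB(OC)[C@@H]1C[C@@H:2]2[CH:7]=[CH:6][C@H:8]1[N:9]=[N:4]2>>COB(OC)[C@@H]1C[CH:2]=[CH:7][CH:6]=[CH:8]1.[N:4]#[N:9]`. The forecaster thought that the bridge of two nitrogens would leave as dinitrogen. The step drawn here, read from left to right, is a retro-Diels-Alder loss of dinitrogen from the bicyclic adduct of an azine and an alkene.

Read the drawing with me before we go on. The carbon frame of the reactant is a six-membered ring. C2 and C8 hold the nitrogens N4 and N9 across that ring, and C7 and C6 carry the double bond between them. The dimethoxyboryl group stands on the saturated carbon next to C8, and a methylene lies between that carbon and C2. What has to change? Two bonds break, C2-N4 and N9-C8. C6-C7 drops to a single bond, C2-C7 and C8-C6 rise to double bonds, and N4-N9 ends as the triple bond of dinitrogen.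

Now, what would you forecast from that alone? The forecaster reasoned that dinitrogen was exceptionally stable and that the bicycle would relax into a six-membered diene. The forecaster concluded that the step should be strongly exothermic. An early transition state should come with that, and the two breaking bonds should be only modestly stretched.

How high should the barrier be? The forecaster judged that a nitrogen bridge with an alkene already in place to complete the diene should leave easily. It expected a barrier that was low for a bond-breaking event.

And the boron group? It sits on no reacting atom. The forecaster reasoned that the carbon-boron bond could donate into C8 as the nitrogen departed. It expected N9-C8 to be the longer of the two breaking bonds at the transition state.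

Now leave the forecast and open the calculation. What stands at the top of the path? You find a saddle point with a single imaginary frequency of 511i cm-1. The path has a single stage, and of the stretching of the two breaking bonds in the imaginary mode, C2-N4 makes up 50%.

Take the bond from C2 to its nitrogen. The path opens with C2-N4 measuring 1.52 Å at the reactant end of the path, and then comes C2-N4 measuring 1.81 Å at the transition state. The forecast of 2.05 Å for C2-N4 is 0.24 Å longer than the calculated value.

Cross to the other end of the bridge. Here you start from N9-C8 measuring 1.52 Å at the reactant end of the path and then come to N9-C8 measuring 1.83 Å at the transition state. The forecast of 2.20 Å for N9-C8 is 0.37 Å longer than the calculated value.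

Now a second measure of the same bonds. By bond order is meant the Wiberg bond order in the IAO basis, by charge the IAO charge, at B3LYP-D3(BJ)/def2-SVP. The breaking bonds show a bond order of 0.60 for C2-N4 at the transition state and a bond order of 0.58 for N9-C8. Around the ring you read a bond order of 1.24 for C2-C7, a bond order of 1.25 for C8-C6 and a bond order of 1.59 for C6-C7. Between the two nitrogens stands a bond order of 2.31 for N4-N9. How far along is that? On average the two breaking bonds stand at 36% of their change in bond order. The blind forecast that the transition state would be early holds: the transition state is early.

Last come the energies, and for those you need the ground rules. Unless something else is named, an energy here is an enthalpy at ωB97M-V/def2-TZVP on geometries from B3LYP-D3(BJ)/def2-SVP in the gas phase and a barrier is counted from the minimum at the reactant end of the path. Over the whole step the calculation gives a reaction energy of -39.7 kcal/mol at ωB97M-V/def2-TZVP//B3LYP-D3(BJ)/def2-SVP in the gas phase, in enthalpy, between the minima at the two ends of the path. And the climb? It comes out as a barrier of 8.8 kcal/mol at ωB97M-V/def2-TZVP//B3LYP-D3(BJ)/def2-SVP in the gas phase, in enthalpy, above the minimum at the reactant end of the path. The blind forecast of 21.0 kcal/mol for the barrier in enthalpy above the minimum at the reactant end of the path at ωB97M-V/def2-TZVP//B3LYP-D3(BJ)/def2-SVP in the gas phase lies 12.2 kcal/mol over the calculated value.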